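Student: How do I follow this reaction along its path, starting from nothing but the structures?

Tutor: Let us take it slowly and begin with the drawing: `N#C[C-:3]([N+:7](C1CC1)=[CH2:1])[C:6](C1CCC1)=[O:5]>>N#C[C:3]1=[C:6](C2CCC2)[O:5][CH2:1][N:7]1C1CC1`. On the left, C3 carries the formal negative charge and bears the cyano group. C3 is bonded to N7, which carries the formal positive charge and the cyclopropyl group. N7 is double-bonded to C1, a methylene end. On its other side C3 is bonded to C6, a carbonyl carbon that holds the cyclobutyl group and is double-bonded to O5. As drawn, from left to right, this step is a ring closure of an acyl azomethine ylide to a 4-oxazoline.

Now compare the two sides atom by atom. On the right, C1 and O5 are bonded, and both formal charges are gone. So C1-O5 forms. C3-C6 rises to a double bond. N7-C1 drops to a single bond. C6-O5 drops to a single bond, too. The cyano group stays on C3, the cyclopropyl group on N7 and the cyclobutyl group on C6. The new ring in the product has five atoms.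

The drawing stops there: it carries no energies and no distances. For the energies that come next, unless something else is named, barriers are counted from the minimum at the reactant end of the path and given in electronic energy, in the gas phase, at B3LYP-D3(BJ)/def2-SVP. Charges are IAO charges and bond orders are Wiberg bond orders in the IAO basis.

Begin with the pair that has to join. Where do C1 and O5 stand near the start of the stretch in which the bonds change? At 2% of the stretch of the path in which the bonds change, the electronic energy at B3LYP-D3(BJ)/def2-SVP in the gas phase is 5.7 kcal/mol above the minimum at the reactant end of the path, with C1-O5 at 2.45 Å (bond order 0.14).

Next, the top of the climb: where does the transition state lie? The transition state comes at 45% of the stretch of the path in which the bonds change. Is that transition state early or late, going by the forming bond? Early or late is judged here by the bond order: the forming bond has come 30% of its way at the transition state (early under 40%, late over 60%), which makes it early; the place on the way, in per cent of the stretch, is a second measure. And how high does it stand above the reactant end? The calculation gives a 7.4 kcal/mol barrier at B3LYP-D3(BJ)/def2-SVP in the gas phase, in electronic energy, above the minimum at the reactant end of the path, and beside it stands a 5.5 kcal/mol barrier at ωB97M-V/def2-TZVP//B3LYP-D3(BJ)/def2-SVP in the gas phase, in electronic energy, above the minimum at the reactant end of the path.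

Back to C1-O5: at what point of the stretch does it reach half of its change? C1-O5 reaches half of its change at 62% of the stretch of the path in which the bonds change.

Now look at C1 and O5 once more, toward the right-hand end of the stretch. At 95% of the stretch of the path in which the bonds change, the electronic energy at B3LYP-D3(BJ)/def2-SVP in the gas phase is 3.4 kcal/mol below the minimum at the reactant end of the path, with C1-O5 at 1.55 Å (bond order 0.82). At 95% of that stretch the path is not yet at its end: the energy there lies 3.5 kcal/mol above the minimum at the product end of the path. The whole step comes with a reaction energy of -6.9 kcal/mol at B3LYP-D3(BJ)/def2-SVP in the gas phase, in electronic energy, between the minima at the two ends of the path.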